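Look at the step on the board: `C[Si-:5](C)[S@H+:6]CCC(F)(F)F>>C[SiH:5](C)[S:6]CCC(F)(F)F`. On the left, Si5 carries two methyl groups and a formal negative charge. Its neighbour S6 carries a formal positive charge, the hydrogen H6 and a chain of two methylene units that ends in a trifluoromethyl group. On the right both formal charges are gone, and Si5 carries the two methyl groups, the former H6 and S6.

As drawn, from left to right, this step is a shift of a hydrogen from sulfur to silicon in the Lewis adduct of a silylene with a single thiol molecule, the second half of the insertion into the S-H bond, computed in the gas phase.

What has to change? The bond S6-H6 breaks and the new bond Si5-H6 forms, while Si5 and S6 stay bonded to each other. That leaves you with some open questions. With H6 between its two neighbours, how far is it from each? Has one of the two bonds gone further than the other at that point? Which way do the electrons go?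

Take the distances. You start with S6-H6 measuring 1.35 Å at the reactant end of the path. The saddle point, which has a single imaginary frequency of 765i cm-1, shows Si5-H6 at 1.71 Å and S6-H6 at 1.60 Å at the transition state. The path ends with Si5-H6 measuring 1.49 Å at the product end of the path.

Now, how far has each bond come? The bond orders are of Wiberg's kind, in the IAO basis and the charges are IAO charges, at B3LYP-D3(BJ)/def2-SVP. Si5-H6 has made 54% of its change in bond order at the transition state, and S6-H6 has made 53% of its change in bond order. Si5-H6 and S6-H6 are about equally far along at the transition state. And where does this point lie between reactant and product? The transition state is central, and along the path the bonds change in one stage.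

What about the electrons? In the calculation you meet Si5 with a charge of 0.29 e at the reactant end of the path and Si5 with a charge of 0.52 e at the transition state. On the other side of the moving hydrogen there are S6 with a charge of 0.16 e at the reactant end of the path and S6 with a charge of -0.08 e at the transition state. The hydrogen itself comes with H6 with a charge of 0.10 e at the reactant end of the path and H6 with a charge of 0.05 e at the transition state.

That brings you to the energy. The level is ωB97M-V/def2-TZVP//B3LYP-D3(BJ)/def2-SVP in the gas phase, the energies are given in electronic energy and a barrier is counted from the reactant at its lowest located minimum, unless something else is named. How high is the climb? The calculation gives a barrier of 13.1 kcal/mol at ωB97M-V/def2-TZVP//B3LYP-D3(BJ)/def2-SVP in the gas phase, in electronic energy, above the reactant at its lowest located minimum. And where does the step end? It closes with a -55.9 kcal/mol reaction energy at ωB97M-V/def2-TZVP//B3LYP-D3(BJ)/def2-SVP in the gas phase, in electronic energy, between the reactant and the product, each at its lowest located minimum.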